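How high is the barrier of this step, and how much does that depend on the kind of calculation?

Start with the groups on and next to the reacting atoms in `CC(=O)[N-:5][N+:8](C)=[CH2:6].CO[C:1](C)=[CH2:4]>>CO[C@:1]1(C)[N:5](C(C)=O)[N:8](C)[CH2:6][CH2:4]1`. As drawn, from left to right, this step is a 1,3-dipolar cycloaddition of an azomethine imine to an alkene.

In the azomethine imine `[CH2:6]=[N+:8](C)[N-:5]C(C)=O`, N5 bears an acetyl group and the negative formal charge. Its neighbour N8 bears a methyl group and the positive formal charge, and it is joined by a double bond to C6, a methylene end with two hydrogens. The reacting ends of this molecule are N5 and C6, with N8 between them. In the alkene `[CH2:4]=[C:1](C)OC`, C1 bears a methoxy group and a methyl group, and C4 is a methylene end with two hydrogens. Both substituents of the alkene stand on C1.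

Now pair the ends. Two bonds form in this step. C6, the methylene end of the azomethine imine, bonds to C4, the methylene end of the alkene, and C6-C4 is a new bond. N5, with its acetyl group, bonds to C1, with its methoxy and methyl groups, and N5-C1 is a new bond. The two double bonds of the drawing change as well: C6-N8 drops to a single bond, and C4-C1 drops to a single bond.

The product `CO[C@@:1]1(C)[CH2:4][CH2:6][N:8](C)[N:5]1C(C)=O` holds a new five-membered ring of N5, N8, C6, C4 and C1, and both formal charges are gone. C1 is now a stereocentre that bears the methoxy and methyl groups.

Gas phase, electronic energies, barriers from the separated molecules; the geometries come from B3LYP-D3(BJ)/def2-SVP. The path computed for this step runs through the endo saddle point. Endo and exo go by the alkene's methyl group here, and not by its ether group. Between B3LYP-D3(BJ)/def2-SVP and ωB97M-V/def2-TZVP this step's barrier moves by +6.6 kcal/mol: from 5.9 kcal/mol to 12.5 kcal/mol. The 95 steps of its class computed alike show +5.7 kcal/mol in the median for that change, eight of ten between +5.0 kcal/mol and +7.1 kcal/mol: this step lies inside that span. A next step of this class computed alike: its barrier at B3LYP-D3(BJ)/def2-SVP plus the class's median, give or take 1.4 kcal/mol, is what to expect at ωB97M-V/def2-TZVP: it held in eight of ten or more of these steps. For this step the sum is 11.6 kcal/mol and the barrier at ωB97M-V/def2-TZVP 12.5 kcal/mol: 0.9 kcal/mol apart, within the allowance; taken as it is, the barrier at B3LYP-D3(BJ)/def2-SVP misses that at ωB97M-V/def2-TZVP by 6.6 kcal/mol; this step is one of the 95 steps counted.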